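The bonds you have to make and break all stand in this reaction: `CC(=O)OC[N+:3]([CH-:4][CH:2]=[CH2:5])=[CH2:1]>>CC(=O)OC[N:3]1[CH:4]=[CH:2][CH2:5][CH2:1]1`. As drawn, from left to right, this step is a 1,5-electrocyclisation of a C-vinyl azomethine ylide.

Start with the one bond that is new: C1-C5 forms, between the two methylene ends of the reactant. What about the rest? N3-C1 drops to a single bond, C4-C2 rises to a double bond, and C2-C5 drops to a single bond. Nothing on that list breaks outright: of the four bonds that change, one is new and three change their order.

Now look at the reactant, `[CH2:5]=[CH:2][CH-:4][N+:3](=[CH2:1])COC(C)=O`. Where do its charges sit? N3 carries the formal plus charge and C4 the formal minus charge, and the molecule as a whole is neutral. N3 has three carbon neighbours: C1, a methylene joined to it by a double bond; C4, which bears one hydrogen; and the methylene of a side chain, whose oxygen carries an acetyl group. From C4 the chain runs on to C2, which also bears one hydrogen, and C2 is joined by a double bond to C5. Count along that line, C1, N3, C4, C2, C5, and you have five atoms, open at both ends.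

What sits at the reacting atoms? C1 and C5 each carry two hydrogens, and the one substituent of the whole array, the ester side chain, stands on N3.

What is new in the product, `CC(=O)OC[N:3]1[CH:4]=[CH:2][CH2:5][CH2:1]1`? A neutral five-membered ring closed by C1-C5, with the double bond at C4-C2 and the ester side chain on N3.

Both barriers are electronic energies in the gas phase, counted from the reactant at its lowest located minimum, on geometries from B3LYP-D3(BJ)/def2-SVP. 9.4 kcal/mol at B3LYP-D3(BJ)/def2-SVP, 8.1 kcal/mol at ωB97M-V/def2-TZVP: this step's barrier moves by -1.3 kcal/mol between the two. Over 93 steps of the class, computed alike, that change has a median of -1.6 kcal/mol; its middle eight tenths run from -1.9 kcal/mol to -0.6 kcal/mol: this step lies inside that span. Add the class's median to a barrier at B3LYP-D3(BJ)/def2-SVP: in eight of ten or more of these steps the sum lay within 1.0 kcal/mol of the barrier at ωB97M-V/def2-TZVP; on a next step of the class allow for as much. For this step the sum is 7.8 kcal/mol and the barrier at ωB97M-V/def2-TZVP 8.1 kcal/mol: 0.3 kcal/mol apart, within the allowance; without the median added the miss is 1.3 kcal/mol; this step is one of the 93 steps counted.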